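`C/[N:1]=[N:6]/O.N[CH:9]=[O:7]>>C[N:1]1[N:6](O)[O:7][CH:9]1N` is the first reaction, and `O=C1C[NH:10][CH2:4][NH:2][C:8]1=O>>[NH:2]=[CH2:4].O=C1C[NH:10][C:8]1=O` is the second reaction. Between the addition of formamide across a nitrogen-nitrogen double bond and the ring contraction that expels methanimine, which barrier is the higher in electronic energy, and which in free energy?

I take nothing on trust here, and I begin by reading the atoms off the drawings. The first reaction has two reactants. One is `C/[N:1]=[N:6]/O`: a nitrogen-nitrogen double bond with a methyl group on N1 and a hydroxyl group on N6. The other is formamide, `N[CH:9]=[O:7]`: a carbonyl group made of C9 and O7, with an amino group and one hydrogen on C9. Both reactants are open chains. The product is `C[N:1]1[N:6](O)[O:7][CH:9]1N`, and I check it atom by atom. N1 still carries its methyl group, N6 still carries its hydroxyl group, and C9 still carries its amino group and its hydrogen. New is the ring: N1, N6, O7 and C9 are joined in a ring of four atoms. To get there, N1-C9 forms and N6-O7 forms. C9-O7 drops to a single bond, and N6-N1 drops to a single bond. Two bonds form and no bond breaks. At the end the carbonyl group is gone and the nitrogen-nitrogen double bond is gone. N6 now holds two oxygen atoms, its hydroxyl oxygen and O7. C9 now has four single bonds: to N1, to O7, to the amino nitrogen and to its hydrogen.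

The second reaction starts from one molecule, `O=C1C[NH:10][CH2:4][NH:2][C:8]1=O`. It is a ring of six atoms. Going round, there is C8, a carbonyl carbon; N2, which bears a hydrogen; C4, a methylene group; N10, which also bears a hydrogen; a further methylene group; and another carbonyl carbon, which closes the ring back to C8. The two carbonyl groups are neighbours, and C4 stands between two nitrogen atoms. The products are methanimine, `[NH:2]=[CH2:4]`, and `O=C1C[NH:10][C:8]1=O`, a ring of four atoms. I check the bookkeeping again. N2-C8 breaks and C4-N10 breaks, which frees N2 and C4 from the ring. C4-N2 rises to a double bond, and the pair leaves as methanimine. N10-C8 forms, and what remains closes up: N10, C8, the other carbonyl carbon and the methylene group between that carbon and N10. One bond forms and two bonds break. Both carbonyl groups are kept. C8 has exchanged one nitrogen neighbour, N2, for another, N10.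

Now the two side by side, read off the drawings alone. In each, the reacting atoms form a ring of four atoms at the transition state. Each product side holds a ring of four atoms. In each reaction a carbonyl carbon takes on a new bond to nitrogen. There the likeness ends. The first reaction builds a ring from open chains and keeps every atom in one product; the second reaction contracts a ring and ends with two molecules. The first reaction uses up its carbonyl group; the second reaction keeps both of its own. An oxygen atom is among the reacting atoms of the first reaction; in the second reaction they are carbon and nitrogen alone. The two differ in much besides. Counting what goes in, two molecules go into the first reaction, one into the second reaction; in neither is a hydrogen among the atoms whose bonds form or break.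

All barriers here stand at ωB97M-V/def2-TZVP on geometries from B3LYP-D3(BJ)/def2-SVP in the gas phase; the first reaction's barriers are counted from the separated molecules, the second's from the minimum at the reactant end of the path. A frequency calculation at B3LYP-D3(BJ)/def2-SVP gives the zero-point and thermal terms; the temperature is 298.15 K. The barrier of the first reaction, kind by kind, in kcal/mol: 75.9 (electronic energy), 76.8 (with zero-point energy), 75.9 (enthalpy), 88.8 (free energy, harmonic, 1 atm), 87.1 (free energy, low modes after Grimme, 1 M). From electronic energy to free energy, the second reaction's barrier in kcal/mol reads 76.0 (electronic energy), 72.3 (zero-point energy added), 72.6 (enthalpy), 72.2 (free energy, harmonic, 1 atm), 72.0 (free energy, low modes after Grimme, 1 M). At 298.15 K a move of the standard state from 1 atm to 1 M takes 1.9 kcal/mol (RT ln 24.46) off a free-energy barrier where two molecules become one saddle point, as in the first reaction; where one species goes in, as in the second reaction, it changes nothing. Apart from the standard state, the last step moves the first reaction's barrier by about +0.1 and the second's by about -0.2 kcal/mol: the low modes' treatment after Grimme.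

For the addition and the ring contraction held side by side, in electronic energy the two barriers lie within 1.0 kcal/mol of each other; in free energy (low modes after Grimme, 1 M) the first reaction's is the higher by 15.1 kcal/mol. With two molecules going in on one hand and a single ring on the other, going from enthalpy to free energy (harmonic, 1 atm) moves the first reaction's barrier by +12.9 and the second reaction's by -0.4 kcal/mol: the first reaction's step is the higher by 13.3 kcal/mol. Formamide and its partner are two molecules at the start and one structure at the saddle point, where N1-C9 forms and N6-O7 forms. The first reaction: translation +10.6, rotation +5.1, vibrations -2.8 kcal/mol: together the step of +12.9 kcal/mol from enthalpy to free energy (harmonic, 1 atm). The ring of the second reaction is one molecule at the start and is still one structure at its saddle point. The second reaction's step from enthalpy to free energy (harmonic, 1 atm), -0.4 kcal/mol, by its parts: 0.0 from translation, 0.0 from rotation, -0.4 kcal/mol from vibrations. Set next to each other, translation and rotation, the motion of whole molecules, move the first reaction's barrier by +15.7 and the second reaction's by 0.0 kcal/mol: in the first reaction the vibrations give back a part of what the lost motion costs. In the calculation, the step from enthalpy to free energy is the higher for the reaction from two molecules, as in 100 of 100 pairs of this kind. Where two molecules must meet, the saddle point has less freedom of motion than the separate molecules; the entropy lost, times the temperature, adds to the free-energy barrier. Step by step through each reaction, the step that moves the barrier most is the step from enthalpy to free energy (harmonic, 1 atm) in the first reaction (+12.9 kcal/mol) and the step from electronic energy to electronic energy with zero-point energy in the second (-3.7 kcal/mol).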